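`CO[C:3]1=[C:4](C(F)(F)F)[CH2:2][N:6]=[N:1][CH2:9]1`

The bonds that have to break are C2-N6 and C9-N1, in the reaction `CO[C:3]1=[C:4](C(F)(F)F)[CH2:2][N:6]=[N:1][CH2:9]1>>CO[C:3]([C:4](C(F)(F)F)=[CH2:2])=[CH2:9].[N:6]#[N:1]`. As drawn, from left to right, this step is a retro-Diels-Alder loss of dinitrogen from a 3,6-dihydropyridazine to a diene. The reactant is a six-membered ring of four carbon atoms and two adjacent nitrogen atoms, with one carbon-carbon double bond and one nitrogen-nitrogen double bond. The ring runs from the methylene carbon C2 through N6 and N1 to the methylene carbon C9, then through C3 and C4 back to C2. C3 bears a methoxy group and C4 a trifluoromethyl group, and these two carbons share the carbon-carbon double bond of the ring. On the product side stand two separate molecules. One is dinitrogen, which holds N1 and N6; N1-N6 rises to a triple bond. The other is the diene, an open chain of the four carbon atoms C2, C4, C3 and C9, with methylene ends at C2 and C9. C2-C4 rises to a double bond, and C3-C9 rises to a double bond. C4-C3 drops to a single bond between them. No connection appears between atoms that stand apart in the reactant. Reaction energies are differences between the separate, relaxed molecules of the two sides; the geometries come from B3LYP-D3(BJ)/def2-SVP and stay the same at both levels; the comparison is of electronic energies in the gas phase. At B3LYP-D3(BJ)/def2-SVP this step's reaction energy is -33.7 kcal/mol; at ωB97M-V/def2-TZVP it is -40.5 kcal/mol; the shift is -6.8 kcal/mol. For this class (345 counted steps), the same change of level shifts the reaction energy by -5.0 kcal/mol in the median, by -6.5 kcal/mol to -3.4 kcal/mol in eight of ten; among those counted, this step lies under that span. For a further step in this class, the estimate of the reaction energy at ωB97M-V/def2-TZVP is the value at B3LYP-D3(BJ)/def2-SVP less 5.0 kcal/mol; the margin is 1.6 kcal/mol (how far the span above reaches from its median); such a margin covers the move from one level to the other and says nothing of the error left at the second. On this step: -33.7 kcal/mol less 5.0 kcal/mol gives -38.7 kcal/mol; at ωB97M-V/def2-TZVP the calculation gives -40.5 kcal/mol, a gap of 1.8 kcal/mol, outside the margin.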